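`C[N-:5][N+:6]#[C:9]C(F)(F)F.C[C:7]#[C:4]Br>>C[n:5]1[n:6][c:9](C(F)(F)F)[c:4](Br)[c:7]1C`

`CC[C:9]#[N+:6][N-:5]C.C[C:7]#[C:4]Br>>CC[c:9]1[n:6][n:5](C)[c:7](C)[c:4]1Br`

The two reactions drawn here belong to one class: read from left to right, each is a 1,3-dipolar cycloaddition of a nitrile imine to an alkyne.

The single change between the two structures is the group on C9: a trifluoromethyl group in the trifluoromethyl member, an ethyl group in the ethyl member. C9 is itself a reacting atom, and the changed group stands directly on this atom, which gains a bond. In each member the nitrile imine is a chain of three atoms, C9, N6 and N5: C9 is triply bonded to N6, which carries the positive formal charge, and N5 carries the negative formal charge and a methyl group. The alkyne is the same molecule in both members, a propyne with a triple bond between C4 and C7, bromine on C4 and a methyl group on C7. Two bonds form in both reactions: C9-C4 joins the carbon end of the nitrile imine to the bromine-bearing alkyne carbon, and N5-C7 joins its nitrogen end to the methyl-bearing alkyne carbon. No bond breaks as drawn. The atoms N5, N6, C9, C4 and C7 close a five-membered ring, and each product is a pyrazole with methyl groups on N5 and C7, bromine on C4, and the changed group on C9.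

Each structure is the one optimised in the gas phase, and the solvent model is laid on it by a single point; two barriers that lie 1.0 kcal/mol or less apart count as too close to call; every barrier below is an electronic energy at B3LYP-D3(BJ)/def2-SVP; either member's barrier starts from the separated molecules. The trifluoromethyl member's barrier stands at 6.4 kcal/mol and the ethyl member's at 3.8 kcal/mol in the gas phase: the two lie 2.6 kcal/mol apart, and the ethyl member has the lower barrier. The trifluoromethyl member comes to a barrier of 7.3 kcal/mol in a conductor-like polarizable continuum model of toluene, the ethyl member to one of 4.9 kcal/mol; the gap is 2.4 kcal/mol, and the lower barrier is the ethyl member's. Between the gas phase and the conductor-like model of toluene the two barriers move by +0.9 kcal/mol (the trifluoromethyl member) and +1.1 kcal/mol (the ethyl member): the gap (the ethyl member's barrier less the trifluoromethyl member's) goes from -2.6 kcal/mol to -2.4 kcal/mol and so moves by 0.2 kcal/mol. Over 35 counted pairs, made of 56 reactions of this class, a barrier's move has a median size of 1.0 kcal/mol, a gap's move one of 0.3 kcal/mol, and eight of ten gaps move by no more than 0.5 kcal/mol; where the gap is called in the gas phase, in 20 pairs, the order holds in the conductor-like model of toluene in 17, turns in none and is too close to call in 3; the count holds this pair too. Should a further pair of this class come up, the gap in the gas phase stands for the gap in the conductor-like model of toluene, give or take 0.5 kcal/mol in eight cases of ten; against a gap's 0.3 kcal/mol, a barrier's own median move is 1.0 kcal/mol: twice as much or more; what is counted is how the change of medium carries through a pair, not the error of the continuum model. Here the gap moves by 0.2 kcal/mol and so lies within the 0.5 kcal/mol that eight of ten keep; the order of the two holds, with the ethyl member the lower in the gas phase as in the conductor-like model of toluene.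

How often such an estimate holds was counted on some computed cases of the class; for further cases it may hold less often.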